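Reacting atoms and their neighbours, as drawn: in `CC[C:3]#[N+:5][CH2-:7]` an ethyl group sits on C3, and at the other end of the chain stands C7, a methylene carbon with two hydrogens and the formal negative charge, joined to N5, which has the formal positive charge. In `COC[C:6]#[N:9]` a methoxymethyl group sits on C6, and N9 is the bare terminal nitrogen of the cyano group, with nothing on it beyond C6. The product side is one molecule, `CC[C:3]1=[N:5][CH2:7][N:9]=[C:6]1COC`.

As drawn, from left to right, this step is a 1,3-dipolar cycloaddition of a nitrile ylide to a nitrile.

The left side has two molecules: the ylide, with its separated formal charges, and the uncharged nitrile, which has an ether oxygen in its side chain. The product is an uncharged five-membered ring of three carbons and two nitrogens. C3-C6 forms, a new carbon-carbon bond between the carbon with the ethyl group and the carbon with the methoxymethyl group. C7-N9 forms, a new bond between the methylene carbon and the nitrile nitrogen. C6-N9 is a triple bond on the left and a double bond in the ring. The triple bond between C3 and N5 also stands as a double bond in the ring. The formal charges on N5 and C7 are gone on the product side.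

All energies are electronic energies in the gas phase; reaction energies are differences between the separate, relaxed molecules of the two sides; one set of geometries, optimised at B3LYP-D3(BJ)/def2-SVP, serves both levels.

This step's reaction energy reads -64.5 kcal/mol at B3LYP-D3(BJ)/def2-SVP and -67.3 kcal/mol at ωB97M-V/def2-TZVP: a shift of -2.8 kcal/mol.

Within the class, over 39 counted steps, the shift has its median at -2.9 kcal/mol; -3.7 kcal/mol to -2.3 kcal/mol holds eight of ten; among those counted, this step lies inside that span.

Given a further step of the class, its reaction energy at B3LYP-D3(BJ)/def2-SVP less 2.9 kcal/mol stands for the one at ωB97M-V/def2-TZVP; the margin is 0.8 kcal/mol, as far as that span reaches from the median; that margin is on the change of level alone.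

Applied to this step, the rule turns -64.5 kcal/mol into -67.4 kcal/mol (less 2.9 kcal/mol), against -67.3 kcal/mol at ωB97M-V/def2-TZVP; 0.1 kcal/mol apart, inside the margin.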